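`C[C:8]([C-:6](C#N)[N+:1](c1cccc(C(F)(F)F)c1)=[CH2:2])=[O:7]`

Let us begin with what stays the same in both reactions. Each starts from a chain in which C6 carries a cyano group and is bonded to two neighbours: C8, which bears a methyl group and the carbonyl oxygen O7, and N1, which is double-bonded to the methylene carbon C2. We write one of the two on the board: `C[C:8]([C-:6](C#N)[N+:1](c1cccc(C(F)(F)F)c1)=[CH2:2])=[O:7]>>C[C:8]1=[C:6](C#N)[N:1](c2cccc(C(F)(F)F)c2)[CH2:2][O:7]1`. O7 bonds to C2, so C2-O7 forms and a ring closes. In the same step, N1-C2 drops to a single bond, C8-O7 drops to a single bond and C6-C8 rises to a double bond.

Now the one change. The group on N1 is 3-(trifluoromethyl)phenyl in the reaction on the board and 2-chlorophenyl in the other, which starts from `[CH2:2]=[N+:1](c1ccccc1Cl)[C-:6](C#N)[C:8](C)=[O:7]`. The varied group sits on N1, an atom next to C2, and C2 gains a bond. How high is the barrier in each member? Where does each transition state stand along its path? What charge sits at the two ends of the new bond? And where does each step end?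

Before any number, we agree on our convention: unless the sentence names something else, read every energy as electronic energy at ωB97M-V/def2-TZVP on geometries from B3LYP-D3(BJ)/def2-SVP in the gas phase and every barrier as measured from the reactant at its lowest located minimum. We take the barrier next: from the 2-chlorophenyl member to the 3-(trifluoromethyl)phenyl member the barrier in electronic energy above the reactant at its lowest located minimum at ωB97M-V/def2-TZVP//B3LYP-D3(BJ)/def2-SVP in the gas phase goes down by 1.4 kcal/mol, from 5.8 kcal/mol to 4.4 kcal/mol.

We turn to the two transition states, and for them we add one more convention: bond orders are Wiberg bond orders in the IAO basis and charges are IAO charges, at B3LYP-D3(BJ)/def2-SVP. Where does each one stand? The transition state is early in both members. The group on N1 stands one bond from C2. The bond to ask about is C2-O7, and its two ends are the atoms to watch. How does charge sit on C2 and on O7 in each member? The two members are about the same in the charge on C2 and the charge on O7, all at the transition state.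

Then the end of the path. The product on the board is `CC1=C(C#N)N(c2cccc(C(F)(F)F)c2)CO1`, and its partner is `CC1=C(C#N)N(c2ccccc2Cl)CO1`. Each holds a ring of five members. The reaction energy in electronic energy between the reactant and the product, each at its lowest located minimum at ωB97M-V/def2-TZVP//B3LYP-D3(BJ)/def2-SVP in the gas phase for the 2-chlorophenyl member, -14.5 kcal/mol, and that for the 3-(trifluoromethyl)phenyl member, -13.6 kcal/mol, are about the same.

On the board, beside those barriers, we write that the barrier in electronic energy above the reactant at its lowest located minimum at B3LYP-D3(BJ)/def2-SVP in the gas phase for the 2-chlorophenyl member, 7.1 kcal/mol, is higher than that for the 3-(trifluoromethyl)phenyl member, 5.6 kcal/mol.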